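How far along its path does the saddle point of this step lie, and where does that stand among steps of its kind?

Start from the drawing, and from the groups that sit on the reacting atoms: `FC(F)(F)/[CH:5]=[CH:9]/COC/[CH:2]=[CH:4]/[CH:8]=[CH2:6]>>FC(F)(F)[C@H:5]1[CH2:6][CH:8]=[CH:4][C@H:2]2COC[C@@H:9]21`. C5 carries a trifluoromethyl group and one hydrogen. Its partner in the double bond, C9, carries one hydrogen and a methylene group, and that methylene is bound to an oxygen. A second methylene on the other side of this oxygen leads on to C2. C2 carries one hydrogen and opens a chain of four carbons, C2, C4, C8 and C6, with double bonds drawn between C2 and C4 and between C8 and C6. C4 and C8 each hold one hydrogen, and C6 is a methylene end with two hydrogens. One molecule thus holds both reacting parts, and a link of three atoms, methylene, oxygen, methylene, joins C9 to C2.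

The step drawn here, read from left to right, is an intramolecular Diels-Alder reaction.

Now follow the atoms through the step. The chain from C2 to C6 is the diene, and the C5-C9 double bond, with its trifluoromethyl group at one end and the ether link at the other, is the partner that it meets. Two bonds form. C6-C5 closes between the methylene end of the diene and the carbon with the trifluoromethyl group. C2-C9 closes between the other end of the diene and the carbon with the ether link. C5-C9 drops to a single bond, C4-C2 drops to a single bond, and C6-C8 drops to a single bond, while C8-C4 rises to a double bond. The bonds of the ether link stay as drawn.

The product, `FC(F)(F)[C@H:5]1[CH2:6][CH:8]=[CH:4][C@H:2]2COC[C@@H:9]21`, holds two rings that share the C2-C9 bond. One is a six-membered ring of the carbons C5, C6, C8, C4, C2 and C9, with its double bond at C8-C4. The other is a five-membered ring of C2, C9, the two methylenes and the oxygen. C5, C9 and C2 each keep their one hydrogen and are now each bound to three carbons, and the trifluoromethyl group stays on C5, next to C9. The product is drawn with defined stereocentres at C5, C2 and C9.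

What remains is how far the two forming bonds have come at the saddle point.

A bond's progress is the share made of its change in Wiberg bond order from end to end of the path; the energies, electronic, in the gas phase, at B3LYP-D3(BJ)/def2-SVP, count from the minimum at the reactant end of the path. 16.9 kcal/mol up to the saddle point, -39.8 kcal/mol from end to end of the path. The saddle point in numbers: C6-C5 2.37 Å (bond order 0.31) and C2-C9 2.17 Å (bond order 0.35). The 166 steps of its class, computed alike, have a median of 35% for how far the two forming bonds have come at the saddle point, and eight of ten lie between 33% and 38%; here it is 33% on the mean: this step lies at the lower edge of that span, within a point of its end. Cut in two at their median reaction energy, -36.3 kcal/mol, these steps part so: the more downhill half has its saddle points at a median of 34%, the other half at 37%: in this class the bonds have come less far at the saddle points of the more downhill steps; this step is of the more downhill half. Its class beside two others computed alike, in the order of their median reaction energies; each gives that median and the median of how far the bonds have come at the saddle points: this step's class, 166 steps: -36.3 kcal/mol, 35%; a hetero-Diels-Alder reaction of a diene with a heterodienophile, 614 steps: -15.4 kcal/mol, 43%; a 1,5-shift of an acyl group between the two oxygens of an enol ester of a 1,3-dicarbonyl compound, 73 steps: +0.3 kcal/mol, 50%. Within 3 points of the median of this step's class: there lie eight of ten or more of its steps, and so much a next step of the class has to allow for; less far the more downhill that next step is.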